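As drawn, the two reactions share everything but one group. In `C[C-:4](N)/[NH+:1]=[N:2]/O.[H][H]>>C[CH:4](N)[NH:1][NH:2]O` the carbon C4 bears a methyl group and an amino group; in `C[C-:4](C)/[NH+:1]=[N:2]/O.[H][H]>>C[CH:4](C)[NH:1][NH:2]O` it bears two methyl groups. C4 carries the formal negative charge, its neighbour N1 the formal positive charge, and N2 beyond it holds a hydroxy group. The varied group therefore sits directly on an atom that takes up a hydrogen. Dihydrogen is added across the two ends of this triad: C4-Ha forms, N2-Hb forms, and the bond between Ha and Hb breaks.

The forecaster reasoned that the lone pair of the amino group, placed next to the filled orbital on C4, would push that orbital up and make C4 a more reactive nucleophile toward dihydrogen. It reasoned further that the same lone pair could pass electron density through C4 toward N2, which should then accept its hydrogen more readily. A methyl group was expected to do neither. The forecaster expected the amino member to have the lower barrier, by a moderate gap.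

For what follows, energies are given in electronic energy at ωB97M-V/def2-TZVP//B3LYP-D3(BJ)/def2-SVP in the gas phase, unless something else is named, and a barrier is counted from the complex of the two partners. On the ordering of the two members, the blind forecast that the amino member would have the lower barrier does not hold: the barrier in electronic energy above the complex of the two partners at ωB97M-V/def2-TZVP//B3LYP-D3(BJ)/def2-SVP in the gas phase for the amino member, 23.7 kcal/mol, is higher than that for the methyl member, 20.3 kcal/mol. Stated as a difference, the barrier in electronic energy above the complex of the two partners at ωB97M-V/def2-TZVP//B3LYP-D3(BJ)/def2-SVP in the gas phase of the amino member lies 3.4 kcal/mol above that of the methyl member. The blind forecast of 3.0 kcal/mol for the gap by which the amino member would lie below the other, both barriers taken in electronic energy above the complex of the two partners at ωB97M-V/def2-TZVP//B3LYP-D3(BJ)/def2-SVP in the gas phase, came out 6.4 kcal/mol too large.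

The transition states can now be set side by side, and here bond orders are Wiberg bond orders in the IAO basis and charges are IAO charges, at B3LYP-D3(BJ)/def2-SVP. The group stands on C4. The bond to ask about next is C4-Ha, and the optimised structures show that C4-Ha at the transition state of the methyl member, 1.66 Å, and that bond at the transition state of the amino member, 1.67 Å, are about the same. At the other end of the triad, N2-Hb at the transition state of the methyl member, 1.53 Å, and that bond at the transition state of the amino member, 1.52 Å, are about the same. For the bond of dihydrogen itself, Ha-Hb at the transition state of the methyl member, 0.95 Å, and Hb-Ha at the transition state of the amino member, 0.95 Å, are about the same. Within the amino member, N2-Hb and C4-Ha are about equally far along at the transition state of the amino member, and at the transition state of the amino member, Hb-Ha and N2-Hb are about equally far along. Within the methyl member, at the transition state of the methyl member, N2-Hb and C4-Ha are about equally far along, and Ha-Hb and N2-Hb are about equally far along at the transition state of the methyl member. As to the place of the saddle point along the path, the transition state is early in both members.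

The charges on the reacting atoms come next. On the substituted carbon, the charge on C4 at the transition state of the amino member, 0.18 e, is more positive than that at the transition state of the methyl member, 0.08 e. For the hydrogen bound for that carbon, the charge on Ha at the transition state of the methyl member, -0.07 e, and that at the transition state of the amino member, -0.07 e, are about the same, and for its partner, the charge on Hb at the transition state of the methyl member, 0.04 e, and that at the transition state of the amino member, 0.04 e, are about the same. The terminal nitrogen carries -0.16 e on N2 at the transition state of the amino member and -0.14 e on N2 at the transition state of the methyl member.

What remains is where each step ends: in the calculation, the reaction energy in electronic energy between the minima at the two ends of the path at ωB97M-V/def2-TZVP//B3LYP-D3(BJ)/def2-SVP in the gas phase for the amino member, -39.9 kcal/mol, is higher than that for the methyl member, -42.2 kcal/mol.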